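`[CH:9]#[N+:5][NH-:3].O=[N+]([O-])c1ccc([C:8]#[CH:7])cc1`

You have two bonds to make in this reaction, C9-C8 and N3-C7: `[CH:9]#[N+:5][NH-:3].O=[N+]([O-])c1ccc([C:8]#[CH:7])cc1>>O=[N+]([O-])c1ccc(-[c:8]2[cH:9][n:5][nH:3][cH:7]2)cc1`. As drawn, from left to right, this step is a 1,3-dipolar cycloaddition of a nitrile imine to an alkyne. What is the molecule on the left? It is the nitrile imine `[CH:9]#[N+:5][NH-:3]`, a chain of three atoms: C9, N5 and N3. C9 carries one hydrogen, N5 bears the formal positive charge, and N3 bears the formal negative charge and one hydrogen. And its partner? It is the alkyne `[CH:7]#[C:8]c1ccc([N+](=O)[O-])cc1`. Of its two alkyne carbons, C7 carries one hydrogen, and C8 carries a benzene ring with a nitro group in the para position. What do you get on the right? In the product `O=[N+]([O-])c1ccc(-[c:8]2[cH:9][n:5][nH:3][cH:7]2)cc1`, a five-membered ring runs through C8, C9, N5, N3 and C7. C8, with its benzene ring, stands between two carbons that each carry one hydrogen. C9-N5 and C8-C7, each drawn as a triple bond on the left, are ring bonds on the right. The geometries are those optimised in the gas phase, and a solvent model enters by single-point energies on them; as its zero a barrier has the separated molecules; all barriers rest on electronic energies from B3LYP-D3(BJ)/def2-SVP. For this step a barrier of 5.9 kcal/mol in the gas phase stands beside one of 7.8 kcal/mol in a conductor-like polarizable continuum model of acetonitrile: the change of medium shifts the barrier by +1.9 kcal/mol. Taking the 341 counted steps of the class together, the median shift of the barrier is +2.1 kcal/mol; eight of ten lie between +1.3 kcal/mol and +3.1 kcal/mol; this step, itself counted, lies within that span. For a further step that belongs to this class, the barrier in the gas phase plus 2.1 kcal/mol serves as the estimate of the one in the conductor-like model of acetonitrile; that estimate has a margin of 1.0 kcal/mol (so far does the span reach from its median); no error of a continuum model is in that margin, only the spread of the shift. With this step's own numbers the rule reads 5.9 kcal/mol plus 2.1 kcal/mol, or 8.0 kcal/mol, while the conductor-like model of acetonitrile gives 7.8 kcal/mol; the gap, 0.2 kcal/mol, lies inside the margin; had nothing been added, 1.9 kcal/mol would lie between the two.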